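`CC(C)C[C:9]#[C:6][C:7](C)(C)[O:4][S:5]C`

The two bonds to look for, C9-S5 and C7-O4, stand in this reaction as drawn: `CC(C)C[C:9]#[C:6][C:7](C)(C)[O:4][S:5]C>>CC(C)C[C:9]([S@:5](C)=[O:4])=[C:6]=[C:7](C)C`. The step drawn here, read from left to right, is a [2,3]-sigmatropic rearrangement of a propargylic sulfenate to an allenyl sulfoxide. What do you start from? In the reactant `C[S:5][O:4][C:7](C)(C)[C:6]#[C:9]CC(C)C`, sulfur S5 carries a methyl group and is joined through O4 to C7. C7 is a tertiary carbon with two methyl groups, and it is bonded to C6, one end of the triple bond C9-C6. At the other end of that triple bond, C9 bears an isobutyl group. What has to happen at these atoms? C7-O4 breaks and C9-S5 forms. At the saddle point, the reacting atoms C9, C6, C7, O4 and S5 form a ring of five atoms. And what is new in the product `C[C:7](C)=[C:6]=[C:9](CC(C)C)[S@:5](C)=[O:4]`? You now have an allene along C9, C6 and C7: C6-C7 rises to a double bond, and C9-C6 is drawn as a double bond. O4-S5 rises to a double bond, and S5 is drawn as a stereocentre bearing C9, O4 and its methyl group. On geometries from B3LYP-D3(BJ)/def2-SVP throughout: electronic energies in the gas phase, with barriers from the reactant at its lowest located minimum. 22.3 kcal/mol at B3LYP/def2-SVP, 20.2 kcal/mol at B3LYP-D3(BJ)/def2-SVP: this step's barrier moves by -2.1 kcal/mol between the two. The class's own record, 138 steps computed alike: a median move of -2.6 kcal/mol, eight of ten from -3.9 kcal/mol to -0.5 kcal/mol: this step lies inside that span. For a next step of this class computed alike, add the class's median to its barrier at B3LYP/def2-SVP and allow 2.1 kcal/mol either way for the barrier at B3LYP-D3(BJ)/def2-SVP: the sum lay that near in eight of ten or more of the steps counted. By themselves this step's two barriers differ by 2.1 kcal/mol; once the median is added the distance is 0.5 kcal/mol (the sum: 19.7 kcal/mol): within the allowance. This step is itself among the 138 steps counted.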